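In `c1ccc([N-:4][N+:6]#[CH:5])cc1.[CH2:2]=[O:9]>>c1ccc([N:4]2[N:6]=[CH:5][O:9][CH2:2]2)cc1`, look for the bonds to be made and broken: C5-O9 and N4-C2 are new, and no bond breaks outright. As drawn, from left to right, this step is a 1,3-dipolar cycloaddition of a nitrile imine to a carbonyl group.

What are the two molecules? The one on the left is a chain of three atoms, N4, N6 and C5, attached to a phenyl ring. N4 carries that phenyl ring and a formal negative charge. N6 stands in the middle of the chain and carries a formal positive charge. C5 is the carbon end of the chain: you see it joined to N6 by a triple bond, and it bears one hydrogen atom. The partner is formaldehyde, with C2 double-bonded to O9. What else sits on C2? Two hydrogen atoms, and that is all, and O9 bears nothing further.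

Which end meets which? Read the labels across the arrow. C5 at the carbon end of the chain takes O9, and N4, the nitrogen with the phenyl ring, takes C2. What happens to the multiple bonds? O9-C2 drops to a single bond. C5-N6, drawn triple on the left, is drawn double on the right. The phenyl ring is untouched as drawn.

And what is new in the product? You now have a five-membered ring of N4, N6, C5, O9 and C2, neutral as drawn, with the formal charges gone. N4 bears the phenyl ring, C5 its one hydrogen atom and C2 its two.

Gas phase, electronic energies, barriers from the separated molecules; the geometries come from B3LYP-D3(BJ)/def2-SVP. 2.3 kcal/mol at B3LYP-D3(BJ)/def2-SVP, 4.2 kcal/mol at ωB97M-V/def2-TZVP: this step's barrier moves by +1.9 kcal/mol between the two. For that change the class's median is +2.4 kcal/mol over 39 steps computed alike; eight of ten lie between +1.5 kcal/mol and +4.5 kcal/mol; this step lies inside that span. In eight of ten or more of these steps the class's median, added to the barrier at B3LYP-D3(BJ)/def2-SVP, gave the barrier at ωB97M-V/def2-TZVP to within 2.1 kcal/mol: on a next step of the class computed alike allow for that much. For this step too the sum came within the allowance: 4.7 kcal/mol, 0.5 kcal/mol from its barrier at ωB97M-V/def2-TZVP; without the median added the miss is 1.9 kcal/mol; this step is itself among the 39 steps counted.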